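The groups at the reacting atoms can be read straight from the drawing of `C1CC1[N+:9](=[CH2:5])[O-:7].CC/[CH:1]=[CH:6]/C=O>>CC[C@@H:1]1[O:7][N:9](C2CC2)[CH2:5][C@H:6]1C=O`: a cyclopropyl group on N9, two hydrogens on C5, an ethyl group on C1 and a formyl group on C6. As drawn, from left to right, this step is a 1,3-dipolar cycloaddition of a nitrone to an alkene.

On the left stands the nitrone. N9 carries a formal positive charge, O7 a formal negative charge, and a double bond joins N9 to the methylene carbon C5. The cyclopropyl group, a three-membered carbon ring, is attached to N9 through one of its ring carbons. The partner is an unsaturated aldehyde whose carbon-carbon double bond lies between C1 and C6. The ethyl and formyl groups stand trans across that double bond, and each of the two alkene carbons bears one hydrogen. C6 is bonded directly to the carbonyl carbon, so a single bond separates the alkene from the carbonyl group.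

Two bonds form: C5-C6 joins the methylene end of the nitrone to the carbon bearing the formyl group, and O7-C1 joins the nitrone oxygen to the carbon bearing the ethyl group. C5-N9 drops to a single bond, and C6-C1 drops to a single bond. N9-O7 is drawn as a single bond on both sides of the arrow. At the transition state, the reacting atoms form a ring of five atoms, and its shape is exo, with the formyl group turned s-trans to the reacting C6-C1 double bond.

New in the product is the ring closed through O7, N9, C5, C6 and C1. Its N9 is uncharged and keeps the cyclopropyl group, while C1 and C6 are stereocentres bearing the ethyl and formyl groups.

Counted from the separated molecules: electronic energies, gas phase, geometries from B3LYP-D3(BJ)/def2-SVP throughout. This step's barrier is 13.4 kcal/mol at M06-2X/def2-TZVP and 12.4 kcal/mol at ωB97M-V/def2-TZVP: it moves by -1.0 kcal/mol. The 299 steps of its class computed alike show -0.7 kcal/mol in the median for that change, eight of ten between -1.3 kcal/mol and -0.2 kcal/mol: this step lies inside that span. A next step of this class computed alike: its barrier at M06-2X/def2-TZVP plus the class's median, give or take 0.6 kcal/mol, is what to expect at ωB97M-V/def2-TZVP: it held in eight of ten or more of these steps. This step's own sum, 12.7 kcal/mol, misses its barrier at ωB97M-V/def2-TZVP by 0.3 kcal/mol: within the allowance.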